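Four bonds have to change in `Fc1c(F)c(F)c(-c2ccc[n:9]c2)c(F)c1F.C[C:6](=[O:1])[O:7][OH:3]>>Fc1c(F)c(F)c(-c2ccc[n+:9]([O-:3])c2)c(F)c1F.C[C:6]([OH:1])=[O:7]`: N9-O3 and H3-O1 are made, O3-H3 and O3-O7 are broken. As drawn, from left to right, this step is an oxidation of a pyridine at nitrogen to its N-oxide by a peracid.

One reactant, `Fc1c(F)c(F)c(-c2ccc[n:9]c2)c(F)c1F`, is a pyridine ring with N9 as its one nitrogen atom. N9 is bonded to two ring carbons, each of which carries a hydrogen, and it bears no substituent. The pentafluorophenyl group, five fluorine atoms on a six-membered carbon ring whose sixth position is the link, is attached to the pyridine at a ring carbon with one further ring carbon between it and N9. The other reactant, `C[C:6](=[O:1])[O:7][OH:3]`, is peracetic acid. C6 carries a methyl group, a double bond to O1 and a single bond to O7; O7 is joined to O3, and O3 to H3. The oxygen that N9 receives is O3, the peroxide oxygen that is not bonded to C6. O3 leaves O7 and passes to N9, and the product `[O-:3][n+:9]1cccc(-c2c(F)c(F)c(F)c(F)c2F)c1` has a formal positive charge on N9 and a formal negative charge on O3. On the other side, H3 passes from O3 to O1, C6-O1 drops to a single bond and O7-C6 rises to a double bond, which gives acetic acid, `CC(=O)O`.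

As its zero a barrier has the separated molecules; the geometries are those optimised in the gas phase, and a solvent model enters by single-point energies on them; the level is B3LYP-D3(BJ)/def2-SVP throughout, and the kind of energy is electronic. In the gas phase this step's barrier is 13.7 kcal/mol; in a conductor-like polarizable continuum model of acetonitrile it is 8.4 kcal/mol, a shift of -5.3 kcal/mol with the change of medium. Looking at all 56 counted steps of this class, the median shift of the barrier is -4.6 kcal/mol; eight of ten lie between -5.3 kcal/mol and -3.6 kcal/mol; this step is one of the counted; it lies at the lower edge of that span. If a further step of this class is in question, take 4.6 kcal/mol off the value in the gas phase, and the result estimates that step's barrier in the conductor-like model of acetonitrile, in most cases within 1.0 kcal/mol, the span's greatest distance from the median; the margin speaks of the shift alone and leaves open whether the continuum model is right. With this step's own numbers the rule reads 13.7 kcal/mol less 4.6 kcal/mol, or 9.1 kcal/mol; the barrier computed in the conductor-like model of acetonitrile is 8.4 kcal/mol; the gap, 0.7 kcal/mol, lies inside the margin; with nothing taken off the gap would be 5.3 kcal/mol.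

How often such an estimate holds was counted on some computed cases of the class; for further cases it may hold less often.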